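Let us start with what stands on the board. The reactant `O=C1C[CH:2]([C:5]#[N:3])C1` is a four-membered carbon ring with a ketone carbonyl at one corner. Across the ring from that carbonyl sits C2, a ring carbon that bears one hydrogen and the cyano group. C2 has a methylene group on either side, and each methylene leads round to the carbonyl carbon. The cyano group is attached through its carbon, C5, and C5 is triply bonded to N3.

Now the product, `O=C1C[CH:2]([N+:3]#[C-:5])C1`. The ring and the ketone are drawn as they were. What has changed is which end of the two-atom unit holds on to C2: here it is N3, with a formal positive charge, and C5 is the terminal atom with a formal negative charge. So the bookkeeping is short. C2-C5 breaks and C2-N3 forms, all in the same step, and the triple bond between C5 and N3 is drawn as a triple bond on both sides.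

What do we want to know? How high is the saddle point for this turn of the cyano group, how does the isocyanide end of the path lie against the nitrile end, and how do the answers depend on the level we ask?

We need a convention for the energies: unless something else is named, an energy here is an electronic energy at B3LYP-D3(BJ)/def2-SVP in the gas phase, and a barrier is counted from the minimum at the reactant end of the path. The geometries are optimised at B3LYP-D3(BJ)/def2-SVP, and the other levels are single points on them.

For the climb, the barrier in electronic energy above the minimum at the reactant end of the path in the gas phase, always with the saddle point and the minima on both sides as optimised at B3LYP-D3(BJ)/def2-SVP, comes to 65.6 kcal/mol at B3LYP-D3(BJ)/def2-SVP, 60.8 kcal/mol at M06-2X/def2-TZVP and 60.0 kcal/mol at ωB97M-V/def2-TZVP.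

Taking the other levels one after another, in electronic energy in the gas phase, the change from B3LYP-D3(BJ)/def2-SVP to M06-2X/def2-TZVP//B3LYP-D3(BJ)/def2-SVP lowers the barrier, counted from the minimum at the reactant end of the path, by 4.8 kcal/mol.

Next, in electronic energy in the gas phase, the change from B3LYP-D3(BJ)/def2-SVP to ωB97M-V/def2-TZVP//B3LYP-D3(BJ)/def2-SVP lowers the barrier, counted from the minimum at the reactant end of the path, by 5.6 kcal/mol.

Now the two ends of the path. With the geometry's own level we obtain a reaction energy in electronic energy between the minima at the two ends of the path at B3LYP-D3(BJ)/def2-SVP in the gas phase that comes to 19.5 kcal/mol.

The next single points yield a reaction energy in electronic energy between the minima at the two ends of the path at M06-2X/def2-TZVP//B3LYP-D3(BJ)/def2-SVP in the gas phase that comes to 19.4 kcal/mol.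

For the remaining one the calculation gives a reaction energy in electronic energy between the minima at the two ends of the path at ωB97M-V/def2-TZVP//B3LYP-D3(BJ)/def2-SVP in the gas phase that comes to 19.7 kcal/mol.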